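Notes to self, one step: `C=[C:2]([C:4](=O)O)/[CH:7]=[N:6]/C>>C=[C:2]=[CH:7][N:6](C)[C:4](=O)O`. On the left, C2 carries a methylene end through a double bond, and its two other neighbours are the carboxyl carbon C4 and the imine carbon C7. C7 holds one hydrogen and is double-bonded to N6, and N6 bears a methyl group. C4 has its carbonyl oxygen and its hydroxyl group on both sides of the arrow.

On the right, C4 sits on N6 and is gone from C2, so the carboxyl group has moved from carbon to nitrogen. C4-N6 forms and C4-C2 breaks. C7-N6 drops to a single bond and C2-C7 rises to a double bond. The methylene double bond is still there, so C2 ends up as the middle of an allene. C2, C7, N6 and C4 are the reacting atoms, and at the saddle point they form a ring of four atoms.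

The saddle point and the minima on both sides were optimised at B3LYP-D3(BJ)/def2-SVP in the gas phase. Every other level here is a single point on those geometries. How high is the barrier for this step, and how far does the number differ from level to level? What does the dispersion term do to it? And what does the reaction energy come to at each level?

Barriers are counted from the minimum at the reactant end of the path; unless something else is named they are given in electronic energy, in the gas phase, at B3LYP-D3(BJ)/def2-SVP. For this step, the calculation gives a barrier of 58.4 kcal/mol in electronic energy above the minimum at the reactant end of the path at B3LYP-D3(BJ)/def2-SVP in the gas phase. The first single point, on the same basis set, has a barrier of 58.8 kcal/mol in electronic energy above the minimum at the reactant end of the path at B3LYP/def2-SVP//B3LYP-D3(BJ)/def2-SVP in the gas phase. With another functional and another basis set as well, a single point on those geometries comes out with a barrier of 60.7 kcal/mol in electronic energy above the minimum at the reactant end of the path at ωB97M-V/def2-TZVP//B3LYP-D3(BJ)/def2-SVP in the gas phase.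

Now the product end. The level of the geometries has a reaction energy in electronic energy between the minima at the two ends of the path at B3LYP-D3(BJ)/def2-SVP in the gas phase that comes to 8.7 kcal/mol. Next in the same order stands a reaction energy in electronic energy between the minima at the two ends of the path at B3LYP/def2-SVP//B3LYP-D3(BJ)/def2-SVP in the gas phase that comes to 8.8 kcal/mol. Then comes a reaction energy in electronic energy between the minima at the two ends of the path at ωB97M-V/def2-TZVP//B3LYP-D3(BJ)/def2-SVP in the gas phase that comes to 10.3 kcal/mol.

Back to the barrier, this time as shifts against the level of the geometries. For the dispersion term, at B3LYP-D3(BJ)/def2-SVP, in electronic energy, the D3(BJ) dispersion term moves the barrier, counted from the minimum at the reactant end of the path, by 0.3 kcal/mol, which counts as about the same. For the other single point, going from B3LYP-D3(BJ)/def2-SVP to ωB97M-V/def2-TZVP//B3LYP-D3(BJ)/def2-SVP, in electronic energy in the gas phase, raises the barrier, counted from the minimum at the reactant end of the path, by 2.3 kcal/mol.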